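Two groups sit on the ring of `COC(OC)[n:6]1[n:8][n:2][c:3](-c2ccccc2)[n:9]1`. A phenyl group is attached to C3 and a dimethoxymethyl group to N6; the carbon joined to N6 carries two methoxy groups and one hydrogen. The other three ring atoms, N2, N8 and N9, carry no substituent. The ring has five members, four nitrogens and one carbon, and running round it from the substituted nitrogen gives N6, N8, N2, C3, N9 and back to N6. N9 therefore stands between the two substituted atoms. On the opposite side lies the unsubstituted pair N8 and N2, with N8 next to N6 and N2 next to C3.

The reaction as drawn is `COC(OC)[n:6]1[n:8][n:2][c:3](-c2ccccc2)[n:9]1>>COC(OC)[N-:6][N+:9]#[C:3]c1ccccc1.[N:8]#[N:2]`. As drawn, from left to right, this step is a loss of dinitrogen from a 2,5-disubstituted tetrazole to a nitrile imine.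

Two bonds break in this step, C3-N2 and N6-N8, and these are the two links that tie the pair N8 and N2 into the ring. Cut at both places, the ring opens and that pair departs as `[N:8]#[N:2]`, in which N8-N2 is drawn as a triple bond. No new link appears between atoms that were apart in the reactant. The drawings fix which bonds change; the course of that change along the path is a matter for the calculation.

The remaining atoms make up the open chain `COC(OC)[N-:6][N+:9]#[C:3]c1ccccc1`. Its backbone runs from the dimethoxymethyl group through N6 to N9, then to C3, and then to the phenyl group. Each substituent stays on the atom that bore it in the ring, and neither group's own bonds change as drawn. C3, which had two nitrogen neighbours in the ring, keeps N9 alone, and C3-N9 is drawn in the chain as a triple bond. The reactant is drawn with no formal charges, whereas the chain is drawn with a negative formal charge on N6 and a positive one on N9.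

How far a bond has come means the share that it has made of its change in Wiberg bond order between the path's two ends; energies are electronic, at B3LYP-D3(BJ)/def2-SVP, in the gas phase, counted from the minimum at the reactant end of the path. This step's barrier is 40.2 kcal/mol and its reaction energy +19.2 kcal/mol. At the saddle point C3-N2 measures 1.81 Å (bond order 0.52) and N6-N8 measures 2.13 Å (bond order 0.34). The 74 steps of its class, computed alike, have a median of 68% for how far the two breaking bonds have come at the saddle point, and eight of ten lie between 67% and 71%; here it is 67% on the mean: this step lies at the lower edge of that span, within a point of its end. Of these steps the half with a reaction energy of +20.4 kcal/mol or under has its saddle points at a median of 68%, the other half at 69%: within a point of each other: in this class the two halves do not part; this step is of the less uphill half. From class to class: of the 87 classes computed alike, the third whose median reaction energies are the most downhill (-107.9 kcal/mol to -31.5 kcal/mol) has its classes' saddle points at a median of 27%, the middle third 39%, the third at the uphill end (-9.5 kcal/mol to +39.7 kcal/mol) 51%; this step's class, at +20.4 kcal/mol, is of the last third; for related steps textbooks know this direction, the more downhill the earlier the saddle point, as the Hammond postulate. A next step of this step's class has 3 points to allow for around the class's median: eight of ten or more of its steps keep within that.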